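For the bonds that have to be made and broken, the drawn reaction is the place to start: `CC/[N:3]=[CH:6]/[O:1][c:5]1ccccc1>>CC[N:3]([CH:6]=[O:1])[c:5]1ccccc1`. As drawn, from left to right, this step is a Chapman rearrangement. The bond that forms is C5-N3, and the bond that breaks is C5-O1. Reactant and product are isomers, with one molecule drawn on each side, and neither structure carries a formal charge. The reactant, `CC/[N:3]=[CH:6]/[O:1][c:5]1ccccc1`, is an imidate. In it, C6 bears one hydrogen and is joined by a double bond to N3 and by a single bond to O1. N3 carries an ethyl group, and O1 is joined to C5, a carbon of the six-membered phenyl ring. As drawn, the ethyl group and O1 stand on opposite sides of the C6-N3 double bond. The product, `CC[N:3]([CH:6]=[O:1])[c:5]1ccccc1`, is a formamide. O1-C6 rises to a double bond, which leaves O1 as a terminal carbonyl oxygen. C6-N3 drops to a single bond. N3 has two bonded partners in the reactant and three in the product: the ethyl carbon, C5 and C6. Each barrier stands above the reactant at its lowest located minimum; the level is B3LYP-D3(BJ)/def2-SVP throughout, and the kind of energy is electronic; a solvent model enters by single points alone, on the geometries optimised in the gas phase. For this step a barrier of 45.3 kcal/mol in the gas phase stands beside one of 42.4 kcal/mol in a conductor-like polarizable continuum model of acetonitrile: a change of -2.9 kcal/mol. Among the steps counted for the class, 151 in all, the shifts centre on a median of -2.1 kcal/mol, with eight of ten inside -3.5 kcal/mol to -1.1 kcal/mol; this step belongs to those counted and lies within that span. If a further step of this class is in question, the estimate of the barrier in the conductor-like model of acetonitrile is the value in the gas phase less 2.1 kcal/mol; the margin that goes with the estimate is 1.4 kcal/mol, the span's greatest distance from the median; the margin takes up the spread of the shift: how near a continuum model comes to a real solvent is another matter; the margin of this class is larger than half of its median shift (1.4 kcal/mol against 2.1 kcal/mol): in eight of ten counted steps the barrier shifts the same way, by -3.5 kcal/mol at one end and -1.1 kcal/mol at the other. This step's barrier by the rule is 45.3 kcal/mol less 2.1 kcal/mol, which is 43.2 kcal/mol, beside 42.4 kcal/mol computed in the conductor-like model of acetonitrile, so that 0.8 kcal/mol lies between the two, inside the margin; with nothing taken off the gap would be 2.9 kcal/mol.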